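What can a forecaster see in this step, and what can it not see? It cannot see an energy or a length; it sees the drawn structures and the bonds that change. The step as drawn runs `Cn1cc[n:5]c1.C1CCC([CH2:9][Cl:8])C1>>Cn1cc[n+:5]([CH2:9]C2CCCC2)c1.[Cl-:8]`. As drawn, from left to right, this step is a Menshutkin-type alkylation of an azine or azole at nitrogen by an alkyl halide. Partner A is `Cn1cc[n:5]c1`, which bears N5, and partner B is `[Cl:8][CH2:9]C1CCCC1`, which bears Cl8 and C9. Partner B carries a ring of five carbons. C9 is the methylene carbon between that ring and Cl8. N5 is the ring nitrogen that bears no methyl group. The bond N5-C9 forms and C9-Cl8 breaks.

What can be reasoned from that much? The forecaster reasoned that the ring beside C9 would somewhat hinder the backside approach of N5. The forecaster thought that the exposed lone pair on N5 would make a decent nucleophile. Chloride was thought to be a moderate leaving group. The forecaster inferred a barrier from these points. The forecaster expected C9-Cl8 to be stretched well past its normal length at the transition state. It expected N5-C9 to be still well beyond a formed single bond there. The forecaster judged that bond breaking and bond making would be roughly balanced, and it concluded that the transition state would be central.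

What has to be known to check all this? The first thing to ask is whether a single saddle point separates the two ends. The saddle point carries a single imaginary frequency of 382i cm-1. The path has a single stage. Which motion carries the system across it? Of the stretching of the two forming and breaking bonds in the imaginary mode, N5-C9 makes up 45%. Next, which pair of orbitals faces each other across the partners? The levels in question are the HOMO of partner A at -6.6 eV at B3LYP-D3(BJ)/ma-def2-SVP (with p functions on hydrogen) and the LUMO of partner B at 0.1 eV at B3LYP-D3(BJ)/ma-def2-SVP (with p functions on hydrogen). The gap from the HOMO of partner A to the LUMO of partner B at B3LYP-D3(BJ)/ma-def2-SVP (with p functions on hydrogen), 6.7 eV, is smaller than the gap from the HOMO of partner B to the LUMO of partner A at B3LYP-D3(BJ)/ma-def2-SVP (with p functions on hydrogen), 8.3 eV.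

How high is the climb? An energy means nothing until its terms are stated. Energies are given in electronic energy at ωB97M-V/def2-TZVP//B3LYP-D3(BJ)/ma-def2-SVP (with p functions on hydrogen) in a conductor-like polarizable continuum model of acetonitrile and a barrier is counted from the complex of the two partners, unless something else is named; the geometries were optimised in that medium too. With the saddle point and the minima on both sides kept as optimised at B3LYP-D3(BJ)/ma-def2-SVP (with p functions on hydrogen), the barrier in electronic energy above the complex of the two partners in a conductor-like polarizable continuum model of acetonitrile comes to 19.6 kcal/mol at B3LYP-D3(BJ)/ma-def2-SVP (with p functions on hydrogen), 21.3 kcal/mol at B3LYP-D3(BJ)/def2-TZVP, 26.3 kcal/mol at M06-2X/def2-TZVP, 26.4 kcal/mol at ωB97X-D/def2-TZVP and 25.5 kcal/mol at ωB97M-V/def2-TZVP. The blind forecast of 24.0 kcal/mol for the barrier in electronic energy above the complex of the two partners at ωB97M-V/def2-TZVP//B3LYP-D3(BJ)/ma-def2-SVP (with p functions on hydrogen) in a conductor-like polarizable continuum model of acetonitrile came out 1.5 kcal/mol too low, which counts as a hit.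

And what separates the two ends of the path? The calculation has a -14.7 kcal/mol reaction energy at ωB97M-V/def2-TZVP//B3LYP-D3(BJ)/ma-def2-SVP (with p functions on hydrogen) in a conductor-like polarizable continuum model of acetonitrile, in electronic energy, between the minima at the two ends of the path. What does the gas phase offer as a reference for the climb? Going from the gas phase to a conductor-like polarizable continuum model of acetonitrile at B3LYP-D3(BJ)/ma-def2-SVP (with p functions on hydrogen), both on the geometries optimised in a conductor-like polarizable continuum model of acetonitrile, in electronic energy, lowers the barrier, counted from the complex of the two partners, by 5.7 kcal/mol.

A barrier gives no geometry, so the lengths need their own look. The breaking bond comes first in this account, and its starting value is needed as a reference. The complex has C9-Cl8 at 1.84 Å at the reactant end of the path. The calculation then has C9-Cl8 at 2.33 Å at the transition state. The forecast of 2.35 Å for C9-Cl8 came out 0.02 Å too long, which counts as a hit.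

The new bond needs the same treatment, this time with its final value as the reference. The path ends with N5-C9 at 1.47 Å at the product end of the path. The optimised saddle point has N5-C9 at 2.31 Å at the transition state. The forecast of 2.05 Å for N5-C9 came out 0.26 Å too short.

Lengths alone leave open what the transition state looks like, and two further measures are needed. By bond order is meant the Wiberg bond order in the IAO basis, by charge the IAO charge, at B3LYP-D3(BJ)/ma-def2-SVP (with p functions on hydrogen). A charge at the saddle point needs its value at the reactant end beside it. Cl8 goes from a charge of -0.19 e on Cl8 at the reactant end of the path to a charge of -0.64 e on Cl8 at the transition state. N5 goes from a charge of -0.41 e on N5 at the reactant end of the path to a charge of -0.29 e on N5 at the transition state. Across the partners, partner A has given up 0.19 e of charge at the transition state, and partner B has taken up 0.19 e of charge at the transition state.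

How far have the two bonds come? The saddle point has N5-C9 with a bond order of 0.24 at the transition state and C9-Cl8 with a bond order of 0.49. N5-C9 has covered 25% of the way to its product bond order, and C9-Cl8 has covered 48% of the way to its product bond order. Bond breaking thus runs ahead of bond making, where the forecaster had expected the two to be roughly balanced. On average the two forming and breaking bonds stand at 36% of their change in bond order. The blind forecast that the transition state would be central does not hold: this is an early transition state.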